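Reading the groups off the drawing in `[CH:3]#[N+:5][NH-:8].COC[C:7](C)=[CH2:1]>>COC[C@:7]1(C)[NH:8][N:5]=[CH:3][CH2:1]1`: C7 carries a methyl group and a methoxymethyl group, C1 is a methylene end, and C3 and N8 each carry one hydrogen. As drawn, from left to right, this step is a 1,3-dipolar cycloaddition of a nitrile imine to an alkene.

Left side, two molecules. The nitrile imine is a chain of three heavy atoms, with C3 triply bonded to N5, a formal positive charge on N5 and a formal negative charge on N8. The alkene has its double bond between C7 and C1, and its methoxymethyl group holds an ether oxygen.

Right side, one neutral molecule: a five-membered ring made of C7, N8, N5, C3 and C1. Two bonds form, C3-C1 and N8-C7. C1-C7 drops to a single bond, and C3-N5 is double in the product. Both formal charges are gone. C7 now bears four different groups, N8, C1, methyl and methoxymethyl, and is drawn as one configuration.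

One set of geometries, optimised at B3LYP-D3(BJ)/def2-SVP, serves both levels; by reaction energy is meant the difference between the separate, relaxed molecules of the two sides; all energies are electronic energies in the gas phase. The reaction energy of this step is -65.3 kcal/mol at B3LYP-D3(BJ)/def2-SVP, -58.5 kcal/mol at B3LYP-D3(BJ)/def2-TZVP: a shift of +6.8 kcal/mol. Over 323 counted steps of this class, the median shift is +6.8 kcal/mol and eight of ten fall between +5.8 kcal/mol and +9.1 kcal/mol; this step is among those counted and lies inside that span. With a further step of this class in hand, the estimate of the reaction energy at B3LYP-D3(BJ)/def2-TZVP is the value at B3LYP-D3(BJ)/def2-SVP plus 6.8 kcal/mol, with a margin of 2.3 kcal/mol (how far the span above reaches from its median); that margin is on the change of level alone. On this step -65.3 kcal/mol plus 6.8 kcal/mol gives -58.5 kcal/mol, which is the value computed at B3LYP-D3(BJ)/def2-TZVP to the tenth. For steps of this kind the more reliable ωB97M-V/def2-TZVP puts the reaction energy about 12 kcal/mol lower than B3LYP-D3(BJ)/def2-TZVP does, which would make it about -70 kcal/mol for this step.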